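How high is the barrier of this step, and which number should I quote for it?

Start with the drawing, before any energy: `C1CC1/[CH:3]=[CH:5]/[CH:1]=[CH2:2].FC(F)[CH:7]=[O:6]>>FC(F)[C@@H:7]1[CH2:2][CH:1]=[CH:5][C@@H:3](C2CC2)[O:6]1`. A cyclopropyl group sits on C3, at one end of the diene, while the other end, C2, is an unsubstituted methylene end. On the aldehyde, C7 carries the difluoromethyl group and is doubly bonded to O6. Join the ends and C2-C7 forms, C3-O6 forms, and the six-membered ring of the product closes. C1-C5 rises to a double bond, while C2-C1, C5-C3 and C7-O6 each drop to a single bond. As drawn, from left to right, this step is a hetero-Diels-Alder reaction of a diene with a heterodienophile. The transition state we want is the exo one.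

Now think about what one would expect from these structures alone. The forecaster reasoned that the strong, polar carbonyl pi bond would hold the barrier above those of all-carbon cases. It reasoned that the difluoromethyl group would make the carbonyl carbon electrophilic and bring the barrier back down. The forecaster reasoned that two pi bonds would be traded for two sigma bonds. It thought the step should run downhill. It expected substitution at the diene end and at the fluorinated carbon to take a little off the energy released.

For what comes next, unless the sentence names something else, read every energy as electronic energy at ωB97M-V/def2-TZVP on geometries from B3LYP-D3(BJ)/def2-SVP in the gas phase and every barrier as measured from the separated molecules. The calculation finds a barrier of 15.2 kcal/mol above the separated molecules, in electronic energy at ωB97M-V/def2-TZVP//B3LYP-D3(BJ)/def2-SVP in the gas phase for this saddle point. The blind forecast of 22.0 kcal/mol for the barrier in electronic energy above the separated molecules at ωB97M-V/def2-TZVP//B3LYP-D3(BJ)/def2-SVP in the gas phase was 6.8 kcal/mol too high.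

That is the first of several correct answers to your question, so let us go through the kinds of energy. Zero-point energy is the vibrational energy a molecule keeps even at absolute zero. With that term included, the step has a barrier of 17.4 kcal/mol above the separated molecules, in electronic energy with zero-point energy at ωB97M-V/def2-TZVP//B3LYP-D3(BJ)/def2-SVP in the gas phase. Enthalpy comes next, with a barrier of 16.4 kcal/mol above the separated molecules, in enthalpy at ωB97M-V/def2-TZVP//B3LYP-D3(BJ)/def2-SVP in the gas phase. Free energy brings a barrier of 31.2 kcal/mol above the separated molecules, in free energy (harmonic, 1 atm) at ωB97M-V/def2-TZVP//B3LYP-D3(BJ)/def2-SVP in the gas phase. The treatment of low modes enters here, and we reach a barrier of 31.6 kcal/mol above the separated molecules, in free energy (low modes after Grimme, 1 atm) at ωB97M-V/def2-TZVP//B3LYP-D3(BJ)/def2-SVP in the gas phase. The standard state comes last, and the harmonic treatment gives a barrier of 29.3 kcal/mol above the separated molecules, in free energy (harmonic, 1 M) at ωB97M-V/def2-TZVP//B3LYP-D3(BJ)/def2-SVP in the gas phase.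

Now keep the structures and change the method. Level after level on the same structures (the saddle point and the minima on both sides, from B3LYP-D3(BJ)/def2-SVP), the barrier in electronic energy above the separated molecules in the gas phase reads 8.6 kcal/mol at B3LYP-D3(BJ)/def2-SVP, 7.9 kcal/mol at B3LYP-D3(BJ)/6-31G(d), 11.0 kcal/mol at PBE0-D3(BJ)/def2-TZVP, 12.2 kcal/mol at ωB97X-D/def2-SVP and 15.2 kcal/mol at ωB97M-V/def2-TZVP. Take one comparison on its own: in electronic energy in the gas phase, the change from B3LYP-D3(BJ)/def2-SVP to ωB97X-D/def2-SVP//B3LYP-D3(BJ)/def2-SVP raises the barrier, counted from the separated molecules, by 3.6 kcal/mol.

Continuum solvent comes last, with acetonitrile as the case: at B3LYP-D3(BJ)/def2-SVP, in electronic energy, the SMD (solvation model based on density) continuum model of acetonitrile in place of the gas phase moves the barrier, counted from the separated molecules, by 0.8 kcal/mol: the two values count as about the same.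

Finally, where does the step lead? The path ends with a -29.6 kcal/mol reaction energy between the minima at the two ends of the path, in electronic energy at ωB97M-V/def2-TZVP//B3LYP-D3(BJ)/def2-SVP in the gas phase. The two sides show a -33.6 kcal/mol reaction energy between the separate, relaxed molecules of the two sides, in electronic energy at ωB97M-V/def2-TZVP//B3LYP-D3(BJ)/def2-SVP in the gas phase. The blind forecast of -27.0 kcal/mol for the reaction energy in electronic energy between the separate, relaxed molecules of the two sides at ωB97M-V/def2-TZVP//B3LYP-D3(BJ)/def2-SVP in the gas phase was 6.6 kcal/mol too high.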